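The five-membered ring of `C[C:7]1=[C:5](c2cccnc2)[CH2:4]N(C)[CH2:3]1` holds a nitrogen bearing a methyl group. Flanking that nitrogen stand two methylene carbons, C3 and C4, each carrying two hydrogens. C4 is bonded to C5, which carries the pyridyl group; C3 is bonded to C7, which carries a methyl group; and C5 and C7 share the ring's double bond.

What happens to these atoms is drawn as `CN1[CH2:4][C:5](c2cccnc2)=[C:7](C)[CH2:3]1>>Cn1[cH:4][c:5](-c2cccnc2)[c:7](C)[cH:3]1.[H][H]`. As drawn, from left to right, this step is a loss of dihydrogen from a five-membered ring (a 1,4-elimination across the ring). H4-H3 forms, while H4-C4 and C3-H3 break. C4-C5 and C7-C3 each gain double-bond character, and C5-C7 drops to a single bond.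

What should that trade be worth? The forecaster mistakenly reasoned that two carbon-hydrogen bonds lost for one new bond between hydrogens would come out even or slightly uphill, though by ordinary bond energies that exchange alone is strongly uphill. The forecaster judged the gain from the aromatic ring to be real but moderate. It concluded that the reaction would release energy on balance.

And how hard should the passage be? The forecaster pictured both hydrogens swinging toward each other while the ring flattens. It expected a geometrically demanding saddle point, with the ring's gain arriving only late.

How high is the climb, then? What follows is electronic energy at ωB97M-V/def2-TZVP on geometries from B3LYP-D3(BJ)/def2-SVP in the gas phase wherever nothing else is named, with each barrier counted from the reactant at its lowest located minimum. The calculation arrives at a barrier of 48.2 kcal/mol in electronic energy above the reactant at its lowest located minimum at ωB97M-V/def2-TZVP//B3LYP-D3(BJ)/def2-SVP in the gas phase. The blind forecast of 45.0 kcal/mol for the barrier in electronic energy above the reactant at its lowest located minimum at ωB97M-V/def2-TZVP//B3LYP-D3(BJ)/def2-SVP in the gas phase lies 3.2 kcal/mol under the calculated value.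

Does that value depend on the level of theory? Keeping the structures of the saddle point and of the minima on both sides as B3LYP-D3(BJ)/def2-SVP gave them, the barrier in electronic energy above the reactant at its lowest located minimum in the gas phase is 45.7 kcal/mol at B3LYP-D3(BJ)/def2-SVP, 45.1 kcal/mol at PBE0-D3(BJ)/def2-TZVP, 49.5 kcal/mol at ωB97X-D/def2-TZVP and 48.2 kcal/mol at ωB97M-V/def2-TZVP. Two shifts start from the level that made the geometries. Going from B3LYP-D3(BJ)/def2-SVP to PBE0-D3(BJ)/def2-TZVP//B3LYP-D3(BJ)/def2-SVP, in electronic energy in the gas phase, moves the barrier, counted from the reactant at its lowest located minimum, by 0.6 kcal/mol, which counts as about the same. Going from B3LYP-D3(BJ)/def2-SVP to ωB97X-D/def2-TZVP//B3LYP-D3(BJ)/def2-SVP, in electronic energy in the gas phase, raises the barrier, counted from the reactant at its lowest located minimum, by 3.8 kcal/mol.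

Where does the step lead? The path ends with a reaction energy in electronic energy between the minima at the two ends of the path at ωB97M-V/def2-TZVP//B3LYP-D3(BJ)/def2-SVP in the gas phase that comes to 6.3 kcal/mol. The level of the geometries has a reaction energy in electronic energy between the minima at the two ends of the path at B3LYP-D3(BJ)/def2-SVP in the gas phase that comes to 4.4 kcal/mol. The separate molecules show a reaction energy in electronic energy between the separate, relaxed molecules of the two sides at ωB97M-V/def2-TZVP//B3LYP-D3(BJ)/def2-SVP in the gas phase that comes to 7.7 kcal/mol. The blind forecast of -5.0 kcal/mol for the reaction energy in electronic energy between the separate, relaxed molecules of the two sides at ωB97M-V/def2-TZVP//B3LYP-D3(BJ)/def2-SVP in the gas phase lies 12.7 kcal/mol under the calculated value.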